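`C/[C:5]([CH3:8])=[C:6](\c1ccoc1)[CH:7]=[O:2]`

H8-C8 and H8-O2 are the two bonds at stake in `C/[C:5]([CH3:8])=[C:6](\c1ccoc1)[CH:7]=[O:2]>>C[C:5](=[CH2:8])/[C:6](c1ccoc1)=[CH:7]\[OH:2]`. H8-C8 breaks and H8-O2 forms. C8 is a methyl carbon on C5, and O2 is the carbonyl oxygen on C7, so H8 travels from one end of the chain of atoms C8, C5, C6, C7, O2 to the other. Along that chain, C8-C5 rises to a double bond, C5-C6 drops to a single bond, C6-C7 rises to a double bond and C7-O2 drops to a single bond. The ring of five atoms with its one oxygen is drawn alike on both sides.

The step drawn here, read from left to right, is a [1,5] sigmatropic shift of hydrogen from a methyl group, cis to the carbonyl group, to the oxygen of an enone or enal, giving a dienol.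

How high is the climb to the saddle point? A single figure needs a stated kind of energy, a zero, a level and a medium. Here, unless something else is named, barriers are counted from the reactant at its lowest located minimum and given in electronic energy, in the gas phase, at ωB97M-V/def2-TZVP//B3LYP-D3(BJ)/def2-SVP. The calculation arrives at a barrier of 29.1 kcal/mol above the reactant at its lowest located minimum, in electronic energy at ωB97M-V/def2-TZVP//B3LYP-D3(BJ)/def2-SVP in the gas phase.

Can the count start anywhere else? The minimum at the reactant end of the path is a starting point of its own. The saddle point then carries a barrier of 29.0 kcal/mol above the minimum at the reactant end of the path, in electronic energy at ωB97M-V/def2-TZVP//B3LYP-D3(BJ)/def2-SVP in the gas phase.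

How far does the figure move with the level of theory, on structures left untouched? One set of structures, the saddle point and the minima on both sides as optimised at B3LYP-D3(BJ)/def2-SVP, gives a barrier in electronic energy above the reactant at its lowest located minimum in the gas phase of 26.0 kcal/mol at B3LYP-D3(BJ)/def2-SVP, 29.7 kcal/mol at B3LYP-D3(BJ)/6-31G(d), 24.3 kcal/mol at PBE0-D3(BJ)/def2-SVP, 24.8 kcal/mol at PBE0-D3(BJ)/def2-TZVP and 29.1 kcal/mol at ωB97M-V/def2-TZVP.

Each of these levels can also be held against the level that produced the geometry. In electronic energy in the gas phase, the change from B3LYP-D3(BJ)/def2-SVP to B3LYP-D3(BJ)/6-31G(d)//B3LYP-D3(BJ)/def2-SVP raises the barrier, counted from the reactant at its lowest located minimum, by 3.7 kcal/mol. Next, in electronic energy in the gas phase, the change from B3LYP-D3(BJ)/def2-SVP to PBE0-D3(BJ)/def2-SVP//B3LYP-D3(BJ)/def2-SVP lowers the barrier, counted from the reactant at its lowest located minimum, by 1.7 kcal/mol. Then, in electronic energy in the gas phase, the change from B3LYP-D3(BJ)/def2-SVP to PBE0-D3(BJ)/def2-TZVP//B3LYP-D3(BJ)/def2-SVP lowers the barrier, counted from the reactant at its lowest located minimum, by 1.2 kcal/mol.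

Does a continuum around the molecule move the barrier? Two solvents enter, each with two models. For the first solvent, at B3LYP-D3(BJ)/def2-SVP, in electronic energy, a conductor-like polarizable continuum model of acetonitrile in place of the gas phase moves the barrier, counted from the reactant at its lowest located minimum, by 0.7 kcal/mol: the two values count as about the same. Its second model comes next: at B3LYP-D3(BJ)/def2-SVP, in electronic energy, the SMD (solvation model based on density) continuum model of acetonitrile in place of the gas phase moves the barrier, counted from the reactant at its lowest located minimum, by 0.5 kcal/mol: the two values count as about the same. For the other solvent, at B3LYP-D3(BJ)/def2-SVP, in electronic energy, a conductor-like polarizable continuum model of toluene in place of the gas phase moves the barrier, counted from the reactant at its lowest located minimum, by 0.3 kcal/mol: the two values count as about the same. Its second model completes the set: at B3LYP-D3(BJ)/def2-SVP, in electronic energy, the SMD (solvation model based on density) continuum model of toluene in place of the gas phase moves the barrier, counted from the reactant at its lowest located minimum, by 0.4 kcal/mol: the two values count as about the same.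

Where does the step lead? The step has a reaction energy of 8.8 kcal/mol between the minima at the two ends of the path, in electronic energy at B3LYP-D3(BJ)/def2-SVP in the gas phase. The path shows a reaction energy of 7.4 kcal/mol between the minima at the two ends of the path, in electronic energy at ωB97M-V/def2-TZVP//B3LYP-D3(BJ)/def2-SVP in the gas phase.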